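`FC(F)(F)c1ccc(/[CH:9]=[CH:3]/[CH2:4][SiH3:5])cc1>>FC(F)(F)c1ccc([C@@H:9]([CH:3]=[CH2:4])[SiH3:5])cc1`

`CC(C)C/[CH:9]=[CH:3]/[CH2:4][SiH3:5]>>CC(C)C[C@@H:9]([CH:3]=[CH2:4])[SiH3:5]`

The pair shown is made of two reactions of a single class: from left to right as drawn, a 1,3-silyl shift of an allylsilane each time.

A single group separates the two reactions: C9 carries a 4-(trifluoromethyl)phenyl group in the 4-(trifluoromethyl)phenyl member and an isobutyl group in the isobutyl member. On the left-hand side of each reaction, the silyl silicon Si5 is bonded to the methylene carbon C4, C4 is singly bonded to C3, and C3 is joined to C9 by a double bond drawn trans. The right-hand side has a new bond, Si5-C9, and Si5-C4 is lost. C4-C3 rises to a double bond, which makes C4 a methylene end, and C3-C9 drops to a single bond. C9 is a stereocentre on the right-hand side, bearing a hydrogen, Si5, C3 and the varied group. That group is bonded directly to C9 on both sides, so it stands on an atom whose bonds change. In the 4-(trifluoromethyl)phenyl member, a ring carbon is next to C9, and the trifluoromethyl group lies further off, at the para position of the ring. In the isobutyl member, a methylene carbon is next to C9, and the branching carbon with its two methyl groups lies further off.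

At neither level is a structure relaxed again: reactants and products stand as optimised at B3LYP-D3(BJ)/def2-SVP; right-hand side less left-hand side, taken between the reactant and the product, each at its lowest located minimum: that is either member's reaction energy; lower means more negative or less positive, and a lower member is named only where the two differ by more than 1.0 kcal/mol; gas phase and electronic energy are common to the four reaction energies.

The 4-(trifluoromethyl)phenyl member has a reaction energy of 6.5 kcal/mol at B3LYP-D3(BJ)/def2-SVP, the isobutyl member one of 3.6 kcal/mol: the isobutyl member is lower in reaction energy by 2.9 kcal/mol.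

The reaction energies at ωB97M-V/def2-TZVP are 4.5 kcal/mol (the 4-(trifluoromethyl)phenyl member) and 3.1 kcal/mol (the isobutyl member); the isobutyl member's reaction energy is the lower of the two, by 1.4 kcal/mol.

The difference, the isobutyl member's reaction energy less the 4-(trifluoromethyl)phenyl member's, is itself a reaction energy: that of a formal exchange, the isobutyl member's reaction run forwards and the 4-(trifluoromethyl)phenyl member's run backwards.

From B3LYP-D3(BJ)/def2-SVP to ωB97M-V/def2-TZVP, -2.0 kcal/mol is the shift of the 4-(trifluoromethyl)phenyl member's reaction energy and -0.5 kcal/mol that of the isobutyl member's; the difference reads -2.9 kcal/mol at B3LYP-D3(BJ)/def2-SVP and -1.4 kcal/mol at ωB97M-V/def2-TZVP and so changes by 1.5 kcal/mol.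

From 186 reactions of this class 245 pairs were formed and counted: the median shift of a reaction energy is 0.8 kcal/mol in size, the median change of a difference 0.6 kcal/mol; eight in ten differences change by 1.6 kcal/mol or less; ranking is possible at B3LYP-D3(BJ)/def2-SVP for 137 pairs: at ωB97M-V/def2-TZVP the ranking comes out the same in 94, opposite in none, too close to call in 43; this pair was itself counted.

For a pair of the class that was not counted, no correction is applied: the difference at B3LYP-D3(BJ)/def2-SVP is taken over at ωB97M-V/def2-TZVP, and eight times out of ten that misses by 1.6 kcal/mol or less; the lower member stays the lower in 94 of 137 pairs that can be ranked; one reaction energy alone shifts by 0.8 kcal/mol in the median, more than the 0.6 kcal/mol of a difference but short of double; the 1.6 kcal/mol reflects how the differences scatter, not how accurate either level is.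

The rule, applied to this pair, misses by 1.5 kcal/mol, within the 1.6 kcal/mol allowed; the isobutyl member stays the lower member, at B3LYP-D3(BJ)/def2-SVP and at ωB97M-V/def2-TZVP.

How often such an estimate holds was counted on some computed cases of the class; for further cases it may hold less often.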